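What the forecaster could see: the structures, the bonds that change, the level and the medium. What it could not see: any number from the calculation.

The step as drawn is `CC(=O)/[CH:4]=[CH:6]/[CH:1]=[CH2:3].Clc1ccccc1[CH:5]=[O:8]>>CC(=O)[C@@H:4]1[CH:6]=[CH:1][CH2:3][C@H:5](c2ccccc2Cl)[O:8]1`. The step drawn here, read from left to right, is a hetero-Diels-Alder reaction of a diene with a heterodienophile. Partner A is `[CH2:3]=[CH:1]/[CH:6]=[CH:4]/C(C)=O`, which bears C1, C3, C4 and C6, and partner B is `[O:8]=[CH:5]c1ccccc1Cl`, which bears C5 and O8.

Reading the drawing: C3, the methylene end of the diene, closes on C5, the aldehyde carbon, and C4, which bears the acetyl group, closes on O8. So two bonds form, C3-C5 and C4-O8. The product is a six-membered ring holding one oxygen, with the chlorinated aryl ring on C5 and the acetyl group on C4. In that ring C1-C6 rises to a double bond, while C3-C1, C6-C4 and C5-O8 each drop to a single bond.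

From these structures alone, the forecaster reasoned that the acetyl group on C4 pulled density out of the diene. It reasoned that the aldehyde was an acceptor as well, and that neither partner was strongly polarized toward the other. The forecaster judged its barrier from that pairing of two acceptors, with no acid to help. On the lengths, the forecaster mistook C3 for the most nucleophilic site of the diene, though the acetyl group makes it the electrophilic end, and thought that C5 would be the most electrophilic site of the aldehyde, so C3-C5 should be the tighter contact. On that view, C4-O8 should stay the looser one, with C4 deactivated by the adjacent acetyl group and O8 a poor nucleophile. From the two contacts the forecaster concluded that the transition state would be central.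

Now the calculation. The path has a single stage, and the saddle point has a single imaginary frequency of 602i cm-1.

Take the carbon-carbon contact: the optimised structure has a C3-C5 distance of 1.99 Å at the transition state. The forecast of 2.05 Å for C3-C5 came out 0.06 Å too long, which counts as a hit. For the carbon-oxygen contact the same structure has a C4-O8 distance of 2.01 Å. The forecast of 2.40 Å for C4-O8 came out 0.39 Å too long. The product end of the path has a C3-C5 distance of 1.54 Å at the product end of the path and a C4-O8 distance of 1.42 Å. The motion over the saddle point divides like this: C3-C5 makes up 75% of the stretching of the two forming bonds in the imaginary mode, and C4-O8 makes up 25% of the stretching of the two forming bonds in the imaginary mode.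

A word on terms: by bond order is meant the Wiberg bond order in the IAO basis, by charge the IAO charge, at B3LYP-D3(BJ)/def2-SVP. Of the two forming bonds, the saddle point has C3-C5 with a bond order of 0.50 at the transition state and C4-O8 with a bond order of 0.38. Along the diene chain it has C1-C6 with a bond order of 1.47, C3-C1 with a bond order of 1.35 and C6-C4 with a bond order of 1.40. In the aldehyde unit sits C5-O8 with a bond order of 1.36. In terms of progress, C3-C5 stands at 52% of its change in bond order, and C4-O8 stands at 40% of its change in bond order. The two forming bonds have made 46% of their change in bond order on average. As for where the saddle point sits on the path, the blind forecast that the transition state would be central holds: the transition state is central.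

Energies now. Unless something else is named, barriers are counted from the separated molecules and given in electronic energy, in the gas phase, at B3LYP-D3(BJ)/def2-TZVP//B3LYP-D3(BJ)/def2-SVP. On the cost of distortion, the electronic distortion energy of partner A at B3LYP-D3(BJ)/def2-SVP in the gas phase, 29.6 kcal/mol, is larger than that of partner B, 15.2 kcal/mol. The 29.6 kcal/mol of electronic energy to distort partner A, the 15.2 kcal/mol of electronic energy to distort partner B and the electronic interaction energy of -27.0 kcal/mol between them add up to the barrier of 17.8 kcal/mol in electronic energy above the separated molecules at B3LYP-D3(BJ)/def2-SVP in the gas phase. The step as a whole comes with a reaction energy of -12.9 kcal/mol between the separate, relaxed molecules of the two sides, in electronic energy at B3LYP-D3(BJ)/def2-TZVP//B3LYP-D3(BJ)/def2-SVP in the gas phase.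

Then the barrier itself. One set of structures, the saddle point and the minima on both sides as optimised at B3LYP-D3(BJ)/def2-SVP, gives a barrier in electronic energy above the separated molecules in the gas phase of 17.8 kcal/mol at B3LYP-D3(BJ)/def2-SVP, 17.8 kcal/mol at B3LYP-D3(BJ)/6-31G(d), 19.4 kcal/mol at M06-2X/6-31G(d), 22.6 kcal/mol at ωB97M-V/def2-TZVP and 22.5 kcal/mol at B3LYP-D3(BJ)/def2-TZVP. The blind forecast of 27.0 kcal/mol for the barrier in electronic energy above the separated molecules at B3LYP-D3(BJ)/def2-TZVP//B3LYP-D3(BJ)/def2-SVP in the gas phase came out 4.5 kcal/mol too high. This step's reaction energy is better taken from ωB97M-V/def2-TZVP, which on the same geometries gives -22.9 kcal/mol.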